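`[H]/[N:4]=[C:9](/[C:6](C)=[C:8](\C)N)[NH2:7]`

At the saddle point the reacting atoms form a ring of four atoms: C9, C6, C8 and N7. The reactant `[H]/[N:4]=[C:9](/[C:6](C)=[C:8](\C)N)[NH2:7]` carries the amino group N7 on C9, the carbon that is also doubly bonded to the imine nitrogen N4. C9 is joined to C6, and C6 is doubly bonded to C8, which bears a methyl group and an amino group of its own. The product `C[C:6](=[C:9]=[NH:4])[C:8](C)(N)[NH2:7]` has N7 on C8, so the amino group has moved from one end of the three-carbon chain to the other. Read off the drawn structures, C8-N7 forms and C9-N7 breaks. C6-C8 drops to a single bond, and C9-C6 rises to a double bond. C9 is left with two neighbours, N4 and C6, and is drawn with a double bond to each, while C8 ends with four single bonds, two of them to amino groups.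

The saddle point and the minima on both sides of it were optimised at B3LYP-D3(BJ)/def2-SVP in the gas phase; each of the other levels enters as a single point on those geometries. Three questions are open. How high is the barrier of this amino shift? How much does the number move when the level is changed? And which way does it move in each case?

To fix the convention, energies are given in electronic energy at B3LYP-D3(BJ)/def2-SVP in the gas phase, unless something else is named, and a barrier is counted from the minimum at the reactant end of the path.

The shifts come ahead of the barriers themselves, with the levels taken in the order of their names. Leaving out the dispersion term comes as the opening change: going from B3LYP-D3(BJ)/def2-SVP to B3LYP/def2-SVP//B3LYP-D3(BJ)/def2-SVP, in electronic energy in the gas phase, moves the barrier, counted from the minimum at the reactant end of the path, by 0.2 kcal/mol, which counts as about the same. Next comes a change of level in which both parts of the name differ: going from B3LYP-D3(BJ)/def2-SVP to M06-2X/def2-TZVP//B3LYP-D3(BJ)/def2-SVP, in electronic energy in the gas phase, raises the barrier, counted from the minimum at the reactant end of the path, by 1.1 kcal/mol. For the remaining level, going from B3LYP-D3(BJ)/def2-SVP to ωB97M-V/def2-TZVP//B3LYP-D3(BJ)/def2-SVP, in electronic energy in the gas phase, moves the barrier, counted from the minimum at the reactant end of the path, by 0.6 kcal/mol, which counts as about the same.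

Now the barriers in that same order. According to the calculation, the barrier in electronic energy above the minimum at the reactant end of the path in the gas phase, always with the saddle point and the minima on both sides as optimised at B3LYP-D3(BJ)/def2-SVP, comes to 52.3 kcal/mol at B3LYP-D3(BJ)/def2-SVP, 52.1 kcal/mol at B3LYP/def2-SVP, 53.4 kcal/mol at M06-2X/def2-TZVP and 51.7 kcal/mol at ωB97M-V/def2-TZVP.

What remains is the energy of the product relative to the reactant, again level by level. The geometry's own level yields a reaction energy of 24.6 kcal/mol in electronic energy between the minima at the two ends of the path at B3LYP-D3(BJ)/def2-SVP in the gas phase. The single point that leaves out the dispersion term has a reaction energy of 24.7 kcal/mol in electronic energy between the minima at the two ends of the path at B3LYP/def2-SVP//B3LYP-D3(BJ)/def2-SVP in the gas phase. The third level in the series gives a reaction energy of 21.4 kcal/mol in electronic energy between the minima at the two ends of the path at M06-2X/def2-TZVP//B3LYP-D3(BJ)/def2-SVP in the gas phase. The series closes with a reaction energy of 21.3 kcal/mol in electronic energy between the minima at the two ends of the path at ωB97M-V/def2-TZVP//B3LYP-D3(BJ)/def2-SVP in the gas phase.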